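Look at the groups on the reacting atoms in this step: `CC(=O)c1ccc([C:3]#[N+:7][S-:5])cc1.C[C:9]#[C:8]Br>>CC(=O)c1ccc(-[c:3]2[n:7][s:5][c:8](Br)[c:9]2C)cc1`. The step drawn here, read from left to right, is a 1,3-dipolar cycloaddition of a nitrile sulfide to an alkyne.

What do you find on the left? One reactant is a benzene ring bearing an acetyl group and, para to it, the carbon C3. C3, N7 and S5 make a chain, and the drawing puts a formal plus charge on N7 and a formal minus charge on S5. The other reactant is a small alkyne, bromopropyne, whose reacting carbons are C8 and C9. Which groups sit at those two carbons? C8 bears the bromine and C9 bears the methyl group.

And on the right? One molecule stands there, with the benzene ring and its acetyl group attached to a new five-membered ring. Which atoms make up that ring? It runs C3, N7, S5, C8, C9 and back to C3. Which bonds are new? Two bonds form: C3-C9 is a new bond, and S5-C8 is a new bond. Which bonds are gone? None of the drawn bonds breaks. C3-N7 is drawn triple on the left and as a ring bond on the right, and C9-C8 is drawn the same way. What has become of the formal charges on N7 and S5? The product is drawn with none.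

Each reaction energy is the difference between the separate, relaxed molecules of the two sides: what the product side has, less what the reactant side has; throughout this class two molecules become one; everything here is at B3LYP-D3(BJ)/def2-SVP in the gas phase, the geometries and harmonic frequencies too; 298.15 K, every species an ideal gas at 1 atm. This step's reaction energy: -80.1 kcal/mol in electronic energy, -62.9 kcal/mol in free energy; the correction is +17.2 kcal/mol. The entropy term alone comes to +14.7 kcal/mol: the product is one molecule where two moved and turned freely, and that motion is now vibration; the remaining +2.5 kcal/mol of the correction comes from zero-point energy and thermal enthalpy. Over 22,021 computed steps of every class in which two molecules become one (up to 28 non-hydrogen atoms), around a median of +18.1 kcal/mol, four in five of the corrections lie from +16.1 kcal/mol to +19.7 kcal/mol; for a similar step of a class not counted here: add 18.1 kcal/mol to its electronic reaction energy; margin 2.0 kcal/mol. That count is mostly of cycloadditions, though, and a whole class of any kind can lie outside its margin, often at about 15 kcal/mol. Set apart as this class, 396 counted steps show a median correction of +17.4 kcal/mol, with +15.9 kcal/mol to +19.4 kcal/mol for four in five; this step lies inside that range. The reaction energy in free energy of a further step of this class is estimated by its electronic reaction energy plus 17.4 kcal/mol, the margin being 2.0 kcal/mol (how far that range reaches from its median); a margin here is on the correction alone, not on the reaction energy's own accuracy. On this step, by the count of molecules alone, -80.1 kcal/mol plus 18.1 kcal/mol gives -62.0 kcal/mol, 0.9 kcal/mol from the computed -62.9 kcal/mol: inside the count's margin of 2.0 kcal/mol. The class's rule on this step: -80.1 kcal/mol plus 17.4 kcal/mol gives -62.7 kcal/mol, 0.2 kcal/mol from the computed -62.9 kcal/mol, inside the class's margin of 2.0 kcal/mol; here the class's rule comes nearer. On the same geometries the more reliable ωB97M-V/def2-TZVP gives this step an electronic reaction energy of -88.2 kcal/mol.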